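Here is the step, `FC(F)[C:5](C(F)F)=[O+:1][O-:4].CC(C)[OH:7]>>CC(C)[O:7][C:5](C(F)F)(C(F)F)[O:1][OH:4]`, and you can read its bonds straight off it: C5-O7 forms, O4-H7 forms and O7-H7 breaks. As drawn, from left to right, this step is an addition of the O-H bond of a single water or alcohol molecule across a carbonyl oxide, computed in the gas phase. Partner A is `[O-:4][O+:1]=[C:5](C(F)F)C(F)F`, which bears O1, O4 and C5, and partner B is `CC(C)[OH:7]`, which bears O7 and H7.

Now look at what sits around the reacting atoms. C5 carries two difluoromethyl groups and is joined to O1, which carries O4; O1 bears the formal positive charge and O4 the formal negative one. On the other side, O7 carries H7 and an isopropyl group. In the product, C5 holds O7, O1 and both difluoromethyl groups, O4 holds the former H7, and C5-O1 drops to a single bond.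

So what do you need to ask? How far has each of the three bonds moved when the system crosses the saddle point? Which partner gives electrons? What does it cost to bend each partner into shape? And how high is the climb?

Go to the saddle point, which has a single imaginary frequency of 137i cm-1. The optimised structure has 2.12 Å for C5-O7 and 1.69 Å for O4-H7 and 1.01 Å for O7-H7 at the transition state. One convention for judging progress: bond orders are Wiberg bond orders in the IAO basis and charges are IAO charges, at B3LYP-D3(BJ)/def2-SVP. How far has each bond come? C5-O7 has covered 22% of the way to its product bond order at the transition state, and O4-H7 has covered 11% of the way to its product bond order. For the bond that breaks, O7-H7 has covered 11% of the way to its product bond order. O4-H7 and O7-H7 are about equally far along at the transition state. What about C5-O1, the bond that drops to a single bond in the product? The saddle point shows a C5-O1 bond order of 1.44 at the transition state. Where does that place the structure on the path? The three forming and breaking bonds have made 15% of their change in bond order on average, and this is an early transition state.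

Which partner gives electrons? Partner B has given up 0.11 e of charge at the transition state, and partner A has taken up 0.11 e of charge at the transition state. Turn to the frontier orbitals, and the gap from the HOMO of partner B to the LUMO of partner A at B3LYP-D3(BJ)/def2-SVP, 3.6 eV, is smaller than the gap from the HOMO of partner A to the LUMO of partner B at B3LYP-D3(BJ)/def2-SVP, 8.8 eV.

Now you need energies, and with them a convention: unless something else is named, barriers are counted from the complex of the two partners and given in electronic energy, in the gas phase, at ωB97M-V/def2-TZVP//B3LYP-D3(BJ)/def2-SVP. What does the bending cost? The electronic distortion energy of partner A at B3LYP-D3(BJ)/def2-SVP in the gas phase, 10.8 kcal/mol, is larger than that of partner B, 1.5 kcal/mol. Beside these costs you have an electronic interaction energy of -26.0 kcal/mol between the two distorted partners at the transition state at B3LYP-D3(BJ)/def2-SVP in the gas phase.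

How high is the climb, then? The calculation gives a 2.5 kcal/mol barrier at ωB97M-V/def2-TZVP//B3LYP-D3(BJ)/def2-SVP in the gas phase, in electronic energy, above the complex of the two partners. And where does the step end? You arrive at a -46.6 kcal/mol reaction energy at ωB97M-V/def2-TZVP//B3LYP-D3(BJ)/def2-SVP in the gas phase, in electronic energy, between the minima at the two ends of the path.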